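Start with the bonds that form and break in this step: `CCc1[nH]c2nc(Sc3cccnc3)nc(Cl)c2c1[C:5](C)=[O:6].[RuH:3]<-1<-2<-3<-4<-5<-6(<-[cH]7[cH]6[cH]2[cH]5[cH]4[cH]37)[N](CC[NH2:4]1)S(=O)(C)=O>>CCc1[nH]c2nc(Sc3cccnc3)nc(Cl)c2c1[C@@H:5](C)[OH:6].[Ru:3]<-1<-2<-3<-4<-56(<-[cH]7[cH]1[cH]5[cH]2[cH]4[cH]37)[NH:4]CC[N]6S(=O)(C)=O`. By the drawing, C5-H3 and O6-H4 form while Ru3-H3 and N4-H4 break. The drawing shows a transfer of two hydrogens, one from ruthenium and one from nitrogen, to a carbonyl group. How do you read the metal in the drawing? An arrow shows a ligand atom that lends electrons to the metal, and neighbouring carbons with arrows are held side-on as one unit. The source of energies and structures is the neural network potential OrbMol v2. What sits on the metal? At the start Ru3 bears benzene and a mesylated ethylenediamine. On top of that, H3 sits on Ru3 as a hydride, and H4 sits on N4, which carries a further hydrogen of its own. And the partner? It is a ketone: C5 carries O6, a methyl group and a fused aromatic ring system, and that ring system bears an ethyl group, a chlorine and a sulfur link to a pyridine ring. After the step, C5 is a stereocentre, O6 is the oxygen of an alcohol, and N4 keeps its further hydrogen.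

What does the drawing leave open? Do the partners stay apart? The two drawn molecules make up a single complex at the start and at the end. How does the ketone lie against the metal complex? In the arrangement computed, the aromatic ring on C5 points away from the ring ligand of Ru3. Does the path run in a single stage? A stop on the way, at an ion pair in which only the hydride has moved, is not ruled out by this method, and it would mean a second saddle point.

What can you say of the shape at each point? Bond lengths at the start and the end are left out, as too few were checked. Follow H3 first. Ru3-H3 is 1.91 Å at the saddle point, and C5-H3 is 1.23 Å in the transition structure. Now follow H4. N4-H4 is 1.16 Å at the saddle, and O6-H4 reads 1.35 Å in the transition structure. Take the angles next. The angle Ru3-H3-C5 is 150° at the saddle, and at the transition state the angle N4-H4-O6 comes to 166°. Then look at the frame that carries the moving hydrogens. At the transition state O6-C5 is 1.33 Å, and Ru3-N4 measures 2.08 Å in the transition state. What picture do these values give you? The hydride still bridges metal and carbon at the transition state, nearer to carbon, while the proton is on the move.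

OrbMol v2 imitates ωB97M-V/def2-TZVPD; a small network taught at this level on like steps corrected the electronic energies. Turn now to the energies. The scale is gas-phase electronic energy, from the first minimum. What must the hydrogens cross? They cross an 18.9 kcal/mol barrier. One arrangement and conformer of the partners was followed, and a lower one may exist. And where does the step finish? Counted from the start, the final form is 4.8 kcal/mol higher, which leaves an activation barrier of 14.1 kcal/mol for the way back. Carry a last caution with you: zero-point energy is missing from the electronic energies, while a hydrogen moves in this step.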